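Which bonds are made and broken in the step `CC(=O)c1ccc([SiH2:4][C:2](C)=[O:1])cc1>>CC(=O)c1ccc([SiH2:4][O:1][C:2]C)cc1`, and what does each reacting atom bear on either side of the arrow?

The bond to be made is Si4-O1, the bond to be broken is Si4-C2, and C2-O1 drops to a single bond. The step drawn here, read from left to right, is a 1,2-shift of silicon from carbon to oxygen in an acylsilane.

The reactant is a neutral benzene derivative with two substituents para to each other on its six-membered ring. One ring carbon carries an acetyl group, which stands outside the labelled atoms and is drawn unchanged on both sides. The para ring carbon carries the silicon, Si4. In the reactant Si4 bears four substituents: that ring carbon, two hydrogens and C2. C2 is a carbonyl carbon: it bears O1 by a double bond, a methyl group and Si4. O1 is bonded to C2 alone. The molecule thus holds two carbonyl groups, and the one at C2 is the one that takes part in the drawn change.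

The product has one new bond, Si4-O1, so O1 now links Si4 and C2 by two single bonds. Si4 still bears the ring carbon and its two hydrogens, and now bears O1 in place of C2. C2 is left with two bonds, one to O1 and one to its methyl group, and as drawn it is a neutral carbene carbon.

Gas phase, electronic energies, barriers from the reactant at its lowest located minimum; the geometries come from B3LYP-D3(BJ)/def2-SVP. At B3LYP-D3(BJ)/def2-SVP this step's barrier is 35.0 kcal/mol, at ωB97M-V/def2-TZVP 27.2 kcal/mol: a move by -7.8 kcal/mol. Of its class 77 steps are computed alike: for them that move has a median of -7.0 kcal/mol, and eight of ten lie between -7.7 kcal/mol and -6.7 kcal/mol: this step lies under the lower end of that span. The barrier at B3LYP-D3(BJ)/def2-SVP with the class's median added came within 0.7 kcal/mol of the barrier at ωB97M-V/def2-TZVP in eight of ten or more of these steps: allow for as much on a next step of the class. On this step itself 35.0 kcal/mol with the median added gives 28.0 kcal/mol, 0.8 kcal/mol from the 27.2 kcal/mol at ωB97M-V/def2-TZVP: outside that allowance; with nothing added the two barriers lie 7.8 kcal/mol apart; this step is one of the 77 steps counted.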